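Question: in `CC(=O)Oc1cccc[c:1]1[O:8]/[C:5](C)=[N:7]/C>>CC(=O)Oc1cccc[c:1]1[N:7](C)[C:5](C)=[O:8]`, the bond C1-N7 has to be made and the bond C1-O8 has to be broken; what do the two structures hold at these atoms, and how high is the barrier of this step?

The step drawn here, read from left to right, is a Chapman rearrangement.

The reactant is an aryl imidate. Its benzene ring has six carbons and carries two oxygen substituents on neighbouring ring carbons. One of them is an acetoxy group, an ester group whose oxygen is attached to the ring and whose carbonyl carbon bears a methyl group. This group appears unchanged on both sides of the arrow, and none of its bonds stands among those that change. The other substituent is the imidate oxygen O8, attached to ring carbon C1 and to C5. In the reactant C5 has three partners: O8 by a single bond, N7 by a double bond, and a methyl group. N7 carries C5 and a methyl group of its own, and it has no bond to the ring. The atoms C1, O8, C5 and N7 form an open chain, with C1 and N7 at its two ends. Two further bonds change in the same step: O8-C5 rises to a double bond, and C5-N7 drops to a single bond. The product is a tertiary amide: C1 now bears N7, N7 bears the ring, its methyl group and C5, and C5 is a carbonyl carbon with O8 as its oxygen.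

Barriers from the reactant at its lowest located minimum, in electronic energy, in the gas phase, on geometries optimised at B3LYP-D3(BJ)/def2-SVP. +0.8 kcal/mol: by so much this step's barrier moves from B3LYP/def2-SVP, 38.9 kcal/mol, to B3LYP-D3(BJ)/def2-SVP, 39.7 kcal/mol. Its class, 102 steps computed alike, has a median of -0.3 kcal/mol for that change, with eight of ten from -1.2 kcal/mol to +0.2 kcal/mol: this step lies over the upper end of that span. Between B3LYP/def2-SVP and B3LYP-D3(BJ)/def2-SVP the class's median move is small, -0.3 kcal/mol: on a next step of this class computed alike it is the allowance that counts: 0.9 kcal/mol around the barrier at B3LYP/def2-SVP with the median added, as in eight of ten or more of these steps. On this step itself 38.9 kcal/mol with the median added gives 38.6 kcal/mol, 1.1 kcal/mol from the 39.7 kcal/mol at B3LYP-D3(BJ)/def2-SVP: outside that allowance.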